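Notes on this one, for later. The forecaster had the structures, the bonds that change, the level and the medium, and it had no number from the calculation. The step as drawn: `O=C(O)C[C@@H]1C[C@H](C(F)(F)F)CN1c1ccc(Oc2cc[cH:5][cH:4][c:7]2OC(F)(F)F)cc1.F[C:9](F)F>>O=C(O)C[C@@H]1C[C@H](C(F)(F)F)CN1c1ccc(OC2=CC=[CH:5][C@H:4]([C:9](F)(F)F)[C:7]2OC(F)(F)F)cc1`. In kind, the step is an addition of a small carbon radical to a carbon of a six-membered aromatic ring.

The outer ring of the substrate bears the trifluoromethoxy group on C7, and C4 is the neighbouring ring carbon with a hydrogen. In the product C4 carries that hydrogen and the incoming trifluoromethyl group. C4-C9 is the one bond that forms, and no bond breaks.

The forecaster pictured the trifluoromethyl radical as reactive, with a low-lying singly occupied orbital. It reasoned that such a radical should add readily to arenes. It thought the forming bond should be strong enough to make the step clearly exothermic. The forecaster expected an early transition state. It judged that the trifluoromethoxy group should slightly reduce the ring's appeal to an electrophilic radical. The forecaster assumed that the oxygen of that group could modestly stabilize spin at C7. The forecaster reasoned that the aryloxy oxygen should give little direct help at C4. It thought that oxygen should make the ring somewhat electron-rich overall. The forecaster concluded that the site should behave much like benzene or a slightly deactivated arene. It reasoned that an electronic energy counted from separated molecules should carry no entropy penalty. It expected dispersion attraction between the radical and the substrate to lower the saddle point somewhat. The forecaster guessed one value for the barrier and one for C4-C9 at the transition state. That distance should stand well beyond the C4-C9 length in the product.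

All is gas phase and electronic energy, with the separated molecules as the zero, save where noted. Geometries and energies were computed with OrbMol v2, a neural network potential.

For this addition the calculation reaches a barrier that comes to 2.9 kcal/mol. The blind forecast of 3.5 kcal/mol for the barrier came out 0.6 kcal/mol too high. Next comes a reaction energy that comes to -22.9 kcal/mol between the separate, relaxed molecules of the two sides. Only one starting conformer was followed.

Now the geometry. Around the ring, the optimised structures have a C4-C7 distance of 1.38 Å at the reactant end of the path and a C5-C4 distance of 1.39 Å at the reactant end of the path. The same two bonds then show a C4-C7 distance of 1.41 Å at the transition state and a C5-C4 distance of 1.41 Å at the transition state. They stand at a C4-C7 distance of 1.50 Å at the product end of the path and a C5-C4 distance of 1.50 Å at the product end of the path. For the new bond the calculation has a C4-C9 distance of 1.54 Å at the product end of the path, alongside a C4-C9 distance of 2.18 Å at the transition state. The forecast of 2.32 Å for C4-C9 came out 0.14 Å too long. The potential was trained to reproduce ωB97M-V/def2-TZVPD. The energy of the separated reactants was raised by four tenths of a kcal/mol, a correction fitted to DFT on steps of this kind.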